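`O=C[C:4](C=O)=[S+:7][O-:5].COC(=O)[C:1]#[C:3]C(F)(F)F`

The ring in which the bonds change holds five atoms, C4, S7, O5, C1 and C3, and the reaction that closes it is `O=C[C:4](C=O)=[S+:7][O-:5].COC(=O)[C:1]#[C:3]C(F)(F)F>>COC(=O)[C:1]1=[C:3](C(F)(F)F)[C:4](C=O)(C=O)[S:7][O:5]1`. The step drawn here, read from left to right, is a 1,3-dipolar cycloaddition of a sulfine (a thiocarbonyl oxide) to an alkyne. Partner A is `O=C[C:4](C=O)=[S+:7][O-:5]`, which bears C4, O5 and S7, and partner B is `COC(=O)[C:1]#[C:3]C(F)(F)F`, which bears C1 and C3.

In the drawing, C4 carries two formyl groups and is bonded to S7, which is bonded in turn to O5; S7 bears the positive formal charge and O5 the negative one. In partner B, C1 carries the ester group and C3 the trifluoromethyl group, and these two carbons share a triple bond. Two bonds form, C4-C3 and O5-C1. In the product, C4-S7 drops to a single bond, C1 and C3 remain joined by a double bond inside the ring, and the formal charges are gone.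

Several questions stand open. How long are the new bonds at the transition state, and how far has each one come? Which partner gives electrons to the other? How high is the barrier, and where does the step end?

The calculation finds lengths of 2.19 Å for C4-C3 and 2.11 Å for O5-C1 at the transition state, with a single imaginary frequency of 357i cm-1. Set against these lengths stand a C4-C3 distance of 1.52 Å at the product end of the path and an O5-C1 distance of 1.34 Å. By bond order is meant the Wiberg bond order in the IAO basis, by charge the IAO charge, at B3LYP-D3(BJ)/def2-SVP. In those terms, the bond order of C4-C3 at the transition state, 0.33, and that of O5-C1, 0.31, are about the same. C4-C3 has covered 34% of the way to its product bond order at the transition state, and O5-C1 has covered 27% of the way to its product bond order. The bonds present in the reactants stand at a C4-S7 bond order of 1.25, a C3-C1 bond order of 2.34 and an S7-O5 bond order of 1.21. The saddle point is early, and along the path the bonds change in one stage.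

On the question of electron flow, the gap from the HOMO of partner B to the LUMO of partner A at B3LYP-D3(BJ)/def2-SVP, 4.0 eV, is smaller than the gap from the HOMO of partner A to the LUMO of partner B at B3LYP-D3(BJ)/def2-SVP, 5.5 eV. In the computed structure, the partners carry a net charge of 0.00 e on partner A at the transition state and a net charge of 0.00 e on partner B at the transition state.

That leaves the energy. Energies are given in electronic energy at ωB97X-D/def2-SVP//B3LYP-D3(BJ)/def2-SVP in the gas phase and a barrier is counted from the complex of the two partners, unless something else is named. The step has a barrier of 22.0 kcal/mol in electronic energy above the complex of the two partners at ωB97X-D/def2-SVP//B3LYP-D3(BJ)/def2-SVP in the gas phase. It ends with a reaction energy of -58.5 kcal/mol in electronic energy between the minima at the two ends of the path at ωB97X-D/def2-SVP//B3LYP-D3(BJ)/def2-SVP in the gas phase. The def2-SVP basis is too small for the bonds of oxidised sulfur. This step's reaction energy is better taken from ωB97M-V/def2-TZVP, which on the same geometries gives -46.6 kcal/mol.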